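Which bonds, named by their atom labels, have to be made and broken here? You read them off the reaction as drawn: `[CH2:8]=[S+:5][O-:6].CC/[CH:9]=[CH:3]/C=O>>CC[C@@H:9]1[O:6][S:5][CH2:8][C@H:3]1C=O`. As drawn, from left to right, this step is a 1,3-dipolar cycloaddition of a sulfine (a thiocarbonyl oxide) to an alkene.

On the left you have two molecules. The sulfine is a chain of three atoms: the methylene carbon C8 is double-bonded to S5, which carries the formal positive charge, and S5 is joined to O6, which carries the formal negative charge. The alkene has its double bond between C3 and C9; C3 bears a formyl group and one hydrogen, C9 an ethyl group and one hydrogen. What is new on the right? Two bonds form: C8-C3 and O6-C9. And what is gone? C8-S5 drops to a single bond, and C3-C9 drops to a single bond. The product is a single molecule without formal charges: a saturated five-membered ring running C3, C8, S5, O6, C9. C3 and C9 are stereocentres in it.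

The geometries come from B3LYP-D3(BJ)/def2-SVP and stay the same at both levels; a reaction energy is the difference between the separate, relaxed molecules of the two sides; electronic energies in the gas phase are used throughout. For this step the calculation gives a reaction energy of -41.2 kcal/mol at B3LYP-D3(BJ)/def2-SVP and of -24.0 kcal/mol at B3LYP-D3(BJ)/def2-TZVP; that is a shift of +17.2 kcal/mol. In this class, with 512 steps counted, the same change of level shifts the reaction energy by +18.3 kcal/mol in the median, by +17.3 kcal/mol to +19.8 kcal/mol in eight of ten; this step is among those counted and lies under that span. As to a further step of the class, the reaction energy at B3LYP-D3(BJ)/def2-TZVP is estimated as the one at B3LYP-D3(BJ)/def2-SVP plus 18.3 kcal/mol, usually to within 1.5 kcal/mol, as far as that span reaches from the median; what the margin covers is the shift's spread among the counted steps, not the error of either level. On this step: -41.2 kcal/mol plus 18.3 kcal/mol gives -22.9 kcal/mol; at B3LYP-D3(BJ)/def2-TZVP the calculation gives -24.0 kcal/mol; the difference, 1.1 kcal/mol, is inside the margin; since the margin is the span's longer side, a step beyond the end nearer the median can still lie inside it.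

How often such an estimate holds was counted on some computed cases of the class; for further cases it may hold less often.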